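What sits on the atoms that react? The reaction as drawn is `FC(F)(F)c1cccc([C:7]#[N+:5][O-:6])c1.O=C[C:9](Cl)=[CH2:1]>>O=C[C@:9]1(Cl)[O:6][N:5]=[C:7](c2cccc(C(F)(F)F)c2)[CH2:1]1`. C9 carries a chlorine atom and an aldehyde group, and it is doubly bonded to C1, a bare methylene end. C7 carries an aryl ring with a trifluoromethyl group in the meta position, and the chain C7, N5, O6 ends in a formally negative oxygen. Which bonds have to change? C7-C1 forms and O6-C9 forms, C1-C9 drops to a single bond, C7-N5 drops from a triple to a double bond, and the product holds a five-membered ring of C1, C7, N5, O6 and C9. The step drawn here, read from left to right, is a 1,3-dipolar cycloaddition of a nitrile oxide to an alkene.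

What can be anticipated before any energy is known? The forecaster reasoned that the aldehyde group pulls electron density out of the double bond. It reasoned that the chlorine on C9 lowers the empty orbital of the alkene. The trifluoromethyl group would make the dipole somewhat less electron rich, yet the forecaster judged that the alkene would still react readily. The forecaster expected a strongly exothermic step, because two strong sigma bonds would replace a carbon-carbon pi bond and the pi system of the dipole. It expected the release to be a little smaller than for an unactivated alkene, because the product would lose the conjugation of the aldehyde with the double bond.

How high is the climb, and counted from where? Here the level is ωB97M-V/def2-TZVP//B3LYP-D3(BJ)/def2-SVP in the gas phase, energies are told in electronic energy and a barrier is measured from the complex of the two partners, save where something else is named. The calculation finds a barrier of 15.6 kcal/mol in electronic energy above the complex of the two partners at ωB97M-V/def2-TZVP//B3LYP-D3(BJ)/def2-SVP in the gas phase. The blind forecast of 13.5 kcal/mol for the barrier in electronic energy above the complex of the two partners at ωB97M-V/def2-TZVP//B3LYP-D3(BJ)/def2-SVP in the gas phase turned out 2.1 kcal/mol too low.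

Is a bare electronic energy the right quantity to quote? The zero-point correction brings a barrier of 15.7 kcal/mol in electronic energy with zero-point energy above the complex of the two partners at ωB97M-V/def2-TZVP//B3LYP-D3(BJ)/def2-SVP in the gas phase. What of the thermal terms? Enthalpy gives a barrier of 14.8 kcal/mol in enthalpy above the complex of the two partners at ωB97M-V/def2-TZVP//B3LYP-D3(BJ)/def2-SVP in the gas phase. And the free energy? The harmonic treatment reports a barrier of 19.0 kcal/mol in free energy (harmonic, 1 atm) above the complex of the two partners at ωB97M-V/def2-TZVP//B3LYP-D3(BJ)/def2-SVP in the gas phase. Does that depend on how the softest modes are handled? Handling them after Grimme yields a barrier of 17.4 kcal/mol in free energy (low modes after Grimme, 1 atm) above the complex of the two partners at ωB97M-V/def2-TZVP//B3LYP-D3(BJ)/def2-SVP in the gas phase. One choice remains to be examined. The standard state of a free energy for a dissolved species is the reference concentration at which each species is taken to stand, a molar one by convention. The harmonic treatment on that footing comes to a barrier of 19.0 kcal/mol in free energy (harmonic, 1 M) above the complex of the two partners at ωB97M-V/def2-TZVP//B3LYP-D3(BJ)/def2-SVP in the gas phase. The treatment after Grimme on the same footing comes to a barrier of 17.4 kcal/mol in free energy (low modes after Grimme, 1 M) above the complex of the two partners at ωB97M-V/def2-TZVP//B3LYP-D3(BJ)/def2-SVP in the gas phase.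

Where does the step lead? A first estimate stands at a -37.7 kcal/mol reaction energy in electronic energy between the minima at the two ends of the path at B3LYP-D3(BJ)/def2-SVP in the gas phase. A second stands at a -46.3 kcal/mol reaction energy in electronic energy between the minima at the two ends of the path at ωB97M-V/def2-TZVP//B3LYP-D3(BJ)/def2-SVP in the gas phase. The blind forecast of -41.0 kcal/mol for the reaction energy in electronic energy between the minima at the two ends of the path at ωB97M-V/def2-TZVP//B3LYP-D3(BJ)/def2-SVP in the gas phase turned out 5.3 kcal/mol too high.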